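`C=C/[CH:6]=[N+:9](/C)[CH2-:1].C[C:4]#[C:3]C(F)F`

We begin with the ring of five reacting atoms at the saddle point: C1, N9, C6, C4 and C3. Let us write the whole step on the board: `C=C/[CH:6]=[N+:9](/C)[CH2-:1].C[C:4]#[C:3]C(F)F>>C=C[C@@H:6]1[N:9](C)[CH2:1][C:3](C(F)F)=[C:4]1C`. As drawn, from left to right, this step is a 1,3-dipolar cycloaddition of an azomethine ylide to an alkyne.

Now we read the structures. On the left, C1 is a methylene end bound to N9, and N9 bears the formal positive charge and a methyl group. C6 is double-bonded to N9 and carries the vinyl group. In the alkyne, C4 bears a methyl group and C3 bears the difluoromethyl group. Reading across to the right, C6-C4 forms and C1-C3 forms. C6-N9 drops to a single bond, and C4-C3, triple on the left, is double on the right.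

The saddle point and the minima on both sides are optimised at B3LYP-D3(BJ)/def2-SVP, the geometry's own level. Every other level on the board today is a single point on those structures. How high is the barrier at each level? How far does the number differ from one level to the next? At the top of the board we note the setting, unless another is named: electronic energy, B3LYP-D3(BJ)/def2-SVP, the gas phase, with a barrier measured from the complex of the two partners.

The shifts come first. We begin by changing the basis set alone, which takes us to B3LYP-D3(BJ)/6-31G(d). With B3LYP-D3(BJ)/def2-SVP as the reference, B3LYP-D3(BJ)/6-31G(d)//B3LYP-D3(BJ)/def2-SVP moves the barrier, counted from the complex of the two partners, by no more than 0.7 kcal/mol, in electronic energy in the gas phase: the two values count as about the same. Next we write up PBE0-D3(BJ)/def2-SVP. With B3LYP-D3(BJ)/def2-SVP as the reference, PBE0-D3(BJ)/def2-SVP//B3LYP-D3(BJ)/def2-SVP gives a barrier, counted from the complex of the two partners, that is 1.6 kcal/mol lower, in electronic energy in the gas phase. Then we turn to PBE0-D3(BJ)/def2-TZVP, which has another basis set. With B3LYP-D3(BJ)/def2-SVP as the reference, PBE0-D3(BJ)/def2-TZVP//B3LYP-D3(BJ)/def2-SVP gives a barrier, counted from the complex of the two partners, that is 1.1 kcal/mol lower, in electronic energy in the gas phase. One entry remains for the board. With B3LYP-D3(BJ)/def2-SVP as the reference, ωB97M-V/def2-TZVP//B3LYP-D3(BJ)/def2-SVP moves the barrier, counted from the complex of the two partners, by no more than 0.5 kcal/mol, in electronic energy in the gas phase: the two values count as about the same.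

Now the barriers themselves, in that order. Closing the ring of reacting atoms starts from a 5.2 kcal/mol barrier above the complex of the two partners, in electronic energy at B3LYP-D3(BJ)/def2-SVP in the gas phase. Beside it, this saddle point carries a 4.5 kcal/mol barrier above the complex of the two partners, in electronic energy at B3LYP-D3(BJ)/6-31G(d)//B3LYP-D3(BJ)/def2-SVP in the gas phase. The next line on the board holds a 3.6 kcal/mol barrier above the complex of the two partners, in electronic energy at PBE0-D3(BJ)/def2-SVP//B3LYP-D3(BJ)/def2-SVP in the gas phase. Below it we write a 4.1 kcal/mol barrier above the complex of the two partners, in electronic energy at PBE0-D3(BJ)/def2-TZVP//B3LYP-D3(BJ)/def2-SVP in the gas phase. The saddle point's last entry is a 5.7 kcal/mol barrier above the complex of the two partners, in electronic energy at ωB97M-V/def2-TZVP//B3LYP-D3(BJ)/def2-SVP in the gas phase.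

What about the other end of the path, with the product in place? For the whole step, our reference column starts with a reaction energy that comes to -69.3 kcal/mol between the minima at the two ends of the path, in electronic energy at B3LYP-D3(BJ)/def2-SVP in the gas phase. Beside it stands a reaction energy that comes to -71.9 kcal/mol between the minima at the two ends of the path, in electronic energy at B3LYP-D3(BJ)/6-31G(d)//B3LYP-D3(BJ)/def2-SVP in the gas phase. The next line holds a reaction energy that comes to -79.8 kcal/mol between the minima at the two ends of the path, in electronic energy at PBE0-D3(BJ)/def2-SVP//B3LYP-D3(BJ)/def2-SVP in the gas phase. Below it we write a reaction energy that comes to -75.2 kcal/mol between the minima at the two ends of the path, in electronic energy at PBE0-D3(BJ)/def2-TZVP//B3LYP-D3(BJ)/def2-SVP in the gas phase. The column closes with a reaction energy that comes to -76.6 kcal/mol between the minima at the two ends of the path, in electronic energy at ωB97M-V/def2-TZVP//B3LYP-D3(BJ)/def2-SVP in the gas phase.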